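The bonds to be made in `COC(=O)[c:9]1c(=O)o[cH:8][cH:3][cH:4]1.c1csc([CH:5]=[CH2:6])c1>>COC(=O)[C@:9]12C(=O)O[C@H:8]([CH:3]=[CH:4]1)[CH2:6][C@@H:5]2c1cccs1` are C9-C5 and C8-C6, and none is drawn as breaking.

The step drawn here, read from left to right, is a Diels-Alder reaction of a 2-pyrone with an alkene.

The pyrone is a six-membered lactone ring. Its ring oxygen is bonded to C8 and to the carbonyl carbon, and that carbonyl carbon is bonded to C9. The remaining ring atoms run C9, C4, C3, C8, drawn with double bonds at C9-C4 and C3-C8 and a single bond at C4-C3. C9 bears a methyl ester group, while C8, C3 and C4 each bear one hydrogen. The alkene is a thiophene ring with a vinyl group on the carbon next to sulfur: C5 is the alkene carbon bonded to that ring, and C6 is the methylene end. C9 bonds to C5, and C8 bonds to C6. C9-C4 drops to a single bond, C3-C8 drops to a single bond, C4-C3 rises to a double bond, and C5-C6 drops to a single bond. New in the product is a six-membered carbocycle of C9, C4, C3, C8, C6 and C5, bridged from C9 to C8 by the lactone link. C9 is now a quaternary carbon, C8 bears hydrogen and the ring oxygen, C5 bears hydrogen and the thiophene ring, and C6 is a methylene group.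

B3LYP-D3(BJ)/def2-SVP, gas phase, for energies, geometries and harmonic frequencies alike; in this class two molecules meet at the saddle point, and both barriers count from the separated molecules. A barrier with zero-point energy is the electronic barrier plus the change in the energy that vibrations retain at absolute zero. For this step the calculation gives 7.8 kcal/mol in electronic energy and 9.1 kcal/mol with zero-point energy: its correction is +1.3 kcal/mol. +1.5 kcal/mol is the median correction over 180 of the class's steps, and +1.3 kcal/mol to +1.7 kcal/mol holds four in five of them; the step told here lies at the lower end of that range. With only the electronic barrier of a further step in hand: add 1.5 kcal/mol, keep 0.2 kcal/mol as margin; at least four of five counted steps lay inside. This step's own sum, 9.3 kcal/mol, misses the computed 9.1 kcal/mol by 0.2 kcal/mol: inside the margin.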